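Here is `O=C(C[S:6][c:3]1nnc[n:9][c:7]1-[c:1]1[c:4]2[cH:5]cccc2cc[cH:8]1)N1CCc2ccccc2C1`, compound P. Start at the far end, at the benzene ring fused to a six-membered ring that holds one nitrogen. That nitrogen carries a carbonyl group, the carbonyl carbon carries a methylene group, and the methylene group leads to the sulfur S6. S6 sits on C3 of a six-membered aromatic ring with three nitrogens, among them N9. C7, the ring carbon between C3 and N9, is bonded to C1 of a naphthalene, and there you have reached the moving part, C7-C1.

Now take `Brc1ccc2[nH][cH:11][c:16](-[c:17]3[n:10]cnc4ccc[cH:13][c:15]43)[c:12]2c1`, compound Q. Begin at the bromine on the benzene ring of an indole and walk round to the five-membered ring, past its nitrogen and that nitrogen's hydrogen, to C11, which carries H11. The next atom, C16, is bonded to C17 of a quinazoline, a benzene ring fused to a six-membered ring with two nitrogens, and that bond, C17-C16, is the moving part here.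

The step, each time, is a rotation around the bond linking two aromatic rings, through the flat form. What is alike at the two axes? Each has a six-membered ring with nitrogens on one side and a fused pair of rings on the other. OrbMol v2 (a neural network potential) supplied energies and structures. What differs there? In compound P the axis joins two six-membered rings, in compound Q a six-membered ring and a five-membered ring. Of the four atoms beside the axis of compound P, N9 is bare, C3 bears a sulfur substituent, C8 bears a hydrogen and C4 belongs to a fused ring. Of the four atoms beside the axis of compound Q, C15 belongs to a fused ring, N10 is bare, C12 belongs to a fused ring and C11 bears a hydrogen. The molecules differ in more than the groups beside the axis. Compound P has its sulfur chain with the amide, compound Q its bromine on the indole.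

Take compound P first, and follow the bond as it turns. Which atoms pass each other? In the flat form of compound P C3 lines up with C8, and N9 with C4. The twist about C7-C1 of compound P is about 70° at the start, 5° at the saddle and about 65° at the end. The torsion angle C3-C7-C1-C4 of compound P is -172° at the transition state. And what meets on each edge? On the edge where C3 of compound P faces C8, the closest contact at the saddle point is S6···H8 at 2.21 Å. On the edge where N9 of compound P faces C4, the closest contact at the transition state is N9···H5 at 2.08 Å. How does the frame respond? At the start the angle C7-C1-C4 of compound P is 122°, at the transition state 124°, at the end 121°. C7-C1 of compound P moves from 1.49 Å through 1.50 Å at the saddle point to 1.48 Å. What does the crossing cost? Barriers start from the starting form, in gas-phase electronic energy. You pay a climb of 11.4 kcal/mol to the saddle point for compound P. One starting conformer of each molecule was followed. Where does the path finish? The end of compound P lies at 0.1 kcal/mol against the start, which counts as level.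

Now turn to compound Q and ask the same questions. Which atoms meet here? At the saddle point C15 of compound Q faces C11 and N10 faces C12. At the start the angle between the two ring planes of compound Q is about 35°, at the saddle point 0°, at the end about 35°. On the edge where C15 of compound Q faces C11, the closest contact at the saddle point is H13···H11 at 1.76 Å. And the price here? You cross a 3.1 kcal/mol barrier for compound Q. End minus start of compound Q is 0.0 kcal/mol, too little to call one the lower. The potential imitates ωB97M-V/def2-TZVPD. Keep the limits of this walk in view. Each molecule has one located saddle point here, and more may exist. Now set the two climbs side by side. Compound Q passes over a barrier 8.3 kcal/mol lower than that of compound P.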